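`C/[N:9]=[CH:4]/[O:7][CH:5]=O>>C[N:9]([CH:4]=[O:7])[CH:5]=O`

`CCC[C:5](=O)[O:7]/[CH:4]=[N:9]/C>>CCC[C:5](=O)[N:9](C)[CH:4]=[O:7]`

The pair shown is made of two reactions of a single class: from left to right as drawn, a Mumm rearrangement each time.

Both reactions share the same reacting atoms and the same bond changes, and each has one molecule on the left-hand side and one on the right-hand side. On the left of the hydrogen member and of the propyl member stands a chain in which a methyl group sits on N9, N9 is double-bonded to C4, C4 carries O7, and O7 is joined to the carbonyl carbon C5. On the right, N9 carries the methyl group, C4 and C5. The right-hand side has the new bond N9-C5, which the left-hand side lacks, and O7-C5 is gone. C4-O7 rises to a double bond and C4-N9 drops to a single bond. The one group changed is the one on C5: a hydrogen atom in the hydrogen member, a propyl group in the propyl member. On both sides it sits directly on C5, an atom whose bonds change.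

For both members the reaction energy is taken between the reactant and the product, each at its lowest located minimum, right-hand side less left-hand side; the structures of reactants and products were optimised once, in the gas phase, and both media use them; which member has the lower, that is the more negative, reaction energy is said only for differences above 1.0 kcal/mol; the level B3LYP-D3(BJ)/def2-SVP and electronic energy are common to the four reaction energies.

In the gas phase the hydrogen member shows a reaction energy of -23.0 kcal/mol, the propyl member one of -18.8 kcal/mol; the two differ by 4.2 kcal/mol, with the hydrogen member the lower.

The reaction energies in a conductor-like polarizable continuum model of acetonitrile are -24.8 kcal/mol (the hydrogen member) and -19.9 kcal/mol (the propyl member): the hydrogen member is lower in reaction energy by 4.9 kcal/mol.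

The difference, the propyl member's reaction energy less the hydrogen member's, is what a formal exchange would cost or give: the propyl member's reaction forwards together with the hydrogen member's backwards.

Putting the conductor-like model of acetonitrile in place of the gas phase shifts the hydrogen member's reaction energy by -1.8 kcal/mol and the propyl member's by -1.1 kcal/mol; the difference between the two changes by 0.7 kcal/mol, from +4.2 kcal/mol to +4.9 kcal/mol.

Within the class (136 counted pairs from 109 reactions), a reaction energy shifts by 0.9 kcal/mol in the median, a difference by 0.7 kcal/mol (sizes only); eight in ten differences change by 1.2 kcal/mol at most; a lower member can be named in the gas phase in 96 pairs: in the conductor-like model of acetonitrile the same member is lower in 92, the other in none, and the call is too close in 4; that count includes this pair.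

Given a further pair from this class, the difference in the conductor-like model of acetonitrile can be put equal to the one in the gas phase, a rule that is off by 1.2 kcal/mol or less eight times out of ten; the ranking is kept in 92 of 96 ranked pairs; the 0.7 kcal/mol of a difference compares with 0.9 kcal/mol for a reaction energy on its own: larger, though not double; what is measured is the change of medium, not the error of the continuum model.

Carried over unchanged, this pair's difference would be off by 0.7 kcal/mol, within the 1.2 kcal/mol allowed; in the gas phase as in the conductor-like model of acetonitrile, the lower reaction energy belongs to the hydrogen member.

How often such an estimate holds was counted on some computed cases of the class; for further cases it may hold less often.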